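Let's start with what you can read off the drawing. On one side you have `[BH3-][NH3+]`, in labelled form `[BH3-:4][NH3+:9]`. Boron B4 and nitrogen N9 are joined to each other. B4 carries three hydrogens and a formal negative charge, and N9 carries three hydrogens and a formal positive charge. Two of those six hydrogens will be named after the atoms they start on: H4 on B4 and H9 on N9.

On the other side you have `COc1cccc(CC=O)c1`, in labelled form `COc1cccc(C[CH:1]=[O:5])c1`. What sits at its reacting end? C1 is double-bonded to O5, and C1 also carries one hydrogen and a methylene group. That methylene group links C1 to a benzene ring, and the ring has a methoxy group in the meta position.

Now look at the product side. In `[BH2:4][NH2:9]`, B4 and N9 are still joined, and each carries two hydrogens. In `COc1cccc(C[CH2:1][OH:5])c1`, the former H4 sits on C1 and the former H9 sits on O5. Both products are drawn neutral.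

As drawn, from left to right, this step is a transfer of two hydrogens from an amine borane to a carbonyl group.

So what has to happen to the bonds? H4-C1 forms and H9-O5 forms. B4-H4 breaks and H9-N9 breaks. C1-O5 drops to a single bond. The ring and the methoxy group stand on none of these bonds.

That leaves two things open for you. Where on the path does the transition state lie? And do these bonds change together, or one after the other?

To settle that, follow the path from the reactant end. Barriers are counted from the complex of the two partners; unless something else is named they are given in electronic energy, in the gas phase, at B3LYP-D3(BJ)/def2-SVP. By bond order is meant the Wiberg bond order in the IAO basis, by charge the IAO charge.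

Keep your eye on four bonds: H9-O5, H4-C1, H9-N9 and B4-H4. At 4% of the stretch of the path in which the bonds change the electronic energy at B3LYP-D3(BJ)/def2-SVP in the gas phase is 2.9 kcal/mol above the complex of the two partners, with H9-O5 at 1.76 Å (bond order 0.08), H4-C1 at 2.00 Å (0.07), H9-N9 at 1.04 Å (0.82), B4-H4 at 1.23 Å (0.89).

Now go to the top of the climb. Where does it lie? The transition state comes at 45% of the stretch of the path in which the bonds change, and judged by how far the bond changes have come, the transition state is early.

What does it cost you to get there? The calculation puts the climb at a barrier of 9.3 kcal/mol in electronic energy above the complex of the two partners at B3LYP-D3(BJ)/def2-SVP in the gas phase. Beside it stands a barrier of 13.5 kcal/mol in electronic energy above the complex of the two partners at ωB97M-V/def2-TZVP//B3LYP-D3(BJ)/def2-SVP in the gas phase.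

Stay at that top for a moment, and compare the bonds around the two hydrogens. At the transition state, B4-H4 and H4-C1 are about equally far along. H4-C1 is further along than H9-O5 at the transition state, and H9-O5 and H9-N9 are about equally far along at the transition state.

Now take the second question, which concerns the whole path. Along the path the bonds change in one stage, and along the path H9-O5 and H9-N9 change together.

Go on beyond the top and look at the same four bonds again. At 75% of the stretch of the path in which the bonds change the electronic energy at B3LYP-D3(BJ)/def2-SVP in the gas phase is 6.6 kcal/mol below the complex of the two partners, with H9-O5 at 0.99 Å (bond order 0.74), H4-C1 at 1.12 Å (0.82), H9-N9 at 1.66 Å (0.14), B4-H4 at 1.71 Å (0.12). The point at 75% of that stretch is not the path's end: its energy stands 12.1 kcal/mol above the minimum at the product end of the path. The step has a reaction energy in electronic energy between the minima at the two ends of the path at B3LYP-D3(BJ)/def2-SVP in the gas phase that comes to -18.7 kcal/mol.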